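Which bonds must be made and broken between the labelled atoms in `c1ccc(C[N+:6]([CH-:8][CH:7]=[CH2:2])=[CH2:5])cc1>>c1ccc(C[N:6]2[CH:8]=[CH:7][CH2:2][CH2:5]2)cc1`, and what sits at those atoms? The step drawn here, read from left to right, is a 1,5-electrocyclisation of a C-vinyl azomethine ylide. One bond is made, C5-C2, and none is broken. The reacting atoms of the reactant form an open chain of five, running C5, N6, C8, C7, C2. C5-C2 joins the two ends of this chain and closes a five-membered ring that holds N6 and four carbons. N6-C5 drops to a single bond. C7-C2 drops to a single bond. C8-C7 rises to a double bond. In the reactant, C5 and C2 are both methylene carbons with two hydrogens each, C5 doubly bonded to N6 and C2 doubly bonded to C7. C7 and C8 carry one hydrogen each. N6 bears the formal positive charge and a benzyl group, and C8 bears the formal negative charge. In the product, N6 carries no formal charge and has three single bonds, to C5, to C8 and to the benzyl carbon. Barriers are told in electronic energy, at B3LYP-D3(BJ)/def2-SVP; barriers are heights above the reactant at its lowest located minimum; a solvent model enters by single points alone, on the geometries optimised in the gas phase. For this step the calculation gives a barrier of 12.0 kcal/mol in a conductor-like polarizable continuum model of acetonitrile and of 11.3 kcal/mol in the SMD (solvation model based on density) continuum model of acetonitrile; that makes a shift of -0.7 kcal/mol. Taking the 169 counted steps of the class together, the same change of model shifts the barrier by -0.5 kcal/mol in the median, and by -0.6 kcal/mol to -0.3 kcal/mol in eight of ten; this step belongs to those counted and lies below that span. Where a further step of this class comes in, its barrier in the conductor-like model of acetonitrile less 0.5 kcal/mol stands for the one in the SMD model of acetonitrile, plus or minus 0.2 kcal/mol (so far does the span reach from its median); the margin takes up the spread of the shift: how near a continuum model comes to a real solvent is another matter. This step's barrier by the rule is 12.0 kcal/mol less 0.5 kcal/mol, which is 11.5 kcal/mol; the barrier computed in the SMD model of acetonitrile is 11.3 kcal/mol, and that leaves 0.2 kcal/mol, inside the margin; the barrier in the conductor-like model of acetonitrile, left as it is, lies 0.7 kcal/mol from the value computed in the SMD model of acetonitrile; a step past the span's end nearer the median may still be inside the margin, which goes by the longer side.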